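`COC(=O)[CH:6]1[CH:8]=[CH:3][CH:9]=[CH:1]1>>COC(=O)[C:6]1=[CH:8][CH:3]=[CH:9][CH2:1]1`

`FC(F)(F)[CH:6]1[CH:8]=[CH:3][CH:9]=[CH:1]1>>FC(F)(F)[C:6]1=[CH:8][CH:3]=[CH:9][CH2:1]1`

As drawn, from left to right, either reaction is a [1,5]-sigmatropic hydrogen shift.

The methoxycarbonyl member and the trifluoromethyl member differ in one group, the substituent on C6. Each member carries the group of its name there. Each reactant is a ring of five carbon atoms with C8-C3 and C9-C1 as its double bonds, and C6 is the one saturated ring carbon, holding H6 beside the group. In both reactions the H6-C6 bond breaks and the H6-C1 bond forms, and H6 passes to the neighbouring ring atom C1. In the same step C6-C8 rises to a double bond, C3-C9 rises to a double bond, C8-C3 drops to a single bond and C9-C1 drops to a single bond. The varied group stands directly on C6, an atom of the bond that breaks, and C1 is its ring neighbour. Each product is again a ring of five carbon atoms, with C1 as its methylene carbon and the group on C6, now a double-bonded ring carbon bearing no hydrogen.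

At 1.0 kcal/mol or less a gap counts as too close to call; for either member a barrier is the height above the reactant at its lowest located minimum; every barrier below is an electronic energy at B3LYP-D3(BJ)/def2-SVP; each structure is the one optimised in the gas phase, with the solvent model added by a single-point calculation.

In the gas phase, the methoxycarbonyl member has a barrier of 21.2 kcal/mol and the trifluoromethyl member one of 27.1 kcal/mol; between the two lies a gap of 5.9 kcal/mol, the methoxycarbonyl member being the lower.

In a conductor-like polarizable continuum model of toluene the calculation gives 21.1 kcal/mol for the methoxycarbonyl member and 27.0 kcal/mol for the trifluoromethyl member: the methoxycarbonyl member has the lower barrier, by 5.9 kcal/mol.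

The change from the gas phase to the conductor-like model of toluene moves the methoxycarbonyl member's barrier by -0.1 kcal/mol and the trifluoromethyl member's by -0.1 kcal/mol; the gap, the trifluoromethyl member's barrier less the methoxycarbonyl member's, stays at +5.9 kcal/mol: unchanged to the tenth.

Taking the counted pairs of the class together, 155 pairs of 114 reactions, a gap moves by 0.1 kcal/mol in the median where a barrier moves by 0.2 kcal/mol (sizes alone), and by 0.3 kcal/mol or less in eight pairs of ten; the order that is called in the gas phase, in 61 pairs, stands in the conductor-like model of toluene in 59, is turned round in none and is too close to call in 2; this pair is one of those counted.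

For a further pair of this class, carry the gap over from the gas phase to the conductor-like model of toluene unchanged and allow 0.3 kcal/mol, which covers eight cases of ten; the barriers themselves move at least twice as far: 0.2 kcal/mol in the median against 0.1 kcal/mol; none of these numbers says how accurate the continuum model is.

With 0.0 kcal/mol, the move of this pair's gap lies within the allowance of 0.3 kcal/mol; the methoxycarbonyl member has the lower barrier in the gas phase and in the conductor-like model of toluene alike: the order holds.

How often such an estimate holds was counted on some computed cases of the class; for further cases it may hold less often.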